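Take the step as drawn: `COC[C:2](COC)=[CH:9][CH2:6][N:7]=[N+:1]=[N-:8]>>COC[C:2](COC)([CH:9]=[CH2:6])[N:8]=[N+:1]=[N-:7]`. You have to make N8-C2 and break N7-C6. The step drawn here, read from left to right, is a [3,3]-sigmatropic shift of an allylic azide (Winstein rearrangement).

Now read the atoms around those two bonds. C6 is a methylene end, bonded to N7 on one side and to C9 on the other. C9 carries one hydrogen and is double-bonded to C2. C2 carries two methoxymethyl groups, and both stay on it in the product, where C2 also holds N8. In the drawing of the reactant, N8 is the terminal nitrogen with the formal negative charge, N1 is the central nitrogen with the formal positive charge, and N7 is the nitrogen bonded to carbon. In the product, N7 is the terminal one. Along the carbon chain, C6-C9 rises to a double bond and C9-C2 drops to a single bond.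

What do you need to ask? Does the path pass through an intermediate? How long are the two reacting bonds at the saddle point? Which of them has come further? How high is the barrier, and where does the step end?

Start with the path. The path has a single stage, and its saddle point has a single imaginary frequency of 291i cm-1.

What do the reacting bonds look like there? The optimised structure has lengths of 2.14 Å for N8-C2 and 2.13 Å for N7-C6 at the transition state. For scale, the calculation has an N7-C6 distance of 1.49 Å at the reactant end of the path and an N8-C2 distance of 1.51 Å at the product end of the path.

How far has each bond come? For this question, by bond order is meant the Wiberg bond order in the IAO basis, by charge the IAO charge, at B3LYP-D3(BJ)/def2-SVP. The saddle point has N8-C2 with a bond order of 0.32 at the transition state and N7-C6 with a bond order of 0.35. N8-C2 has covered 35% of the way to its product bond order, and N7-C6 has covered 64% of the way to its product bond order. At the transition state, N7-C6 is further along than N8-C2.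

And the rest of the framework? Along the carbon chain you find C6-C9 with a bond order of 1.49 at the transition state and C9-C2 with a bond order of 1.40. In the azide unit, the calculation has N1-N8 with a bond order of 1.89 and N7-N1 with a bond order of 1.91.

Where does this saddle point lie between the two ends? The two forming and breaking bonds have made 49% of their change in bond order on average, and the transition state is central. The structure has a synchronicity of 0.71 at the transition state.

Now you can turn to the energy. Note that the level is PBE0-D3(BJ)/def2-SVP//B3LYP-D3(BJ)/def2-SVP in the gas phase and the energies are given in electronic energy, unless something else is named; a barrier is counted from the reactant at its lowest located minimum. How high is the climb? The calculation gives a barrier in electronic energy above the reactant at its lowest located minimum at PBE0-D3(BJ)/def2-SVP//B3LYP-D3(BJ)/def2-SVP in the gas phase that comes to 27.5 kcal/mol. And where does the step end? Its end point comes with a reaction energy in electronic energy between the separate, relaxed molecules of the two sides at PBE0-D3(BJ)/def2-SVP//B3LYP-D3(BJ)/def2-SVP in the gas phase that comes to 0.1 kcal/mol.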